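The groups at the reacting atoms can be read straight off the drawing: `COC/[CH:9]=[S+:6]/[O-:8].C[C:7]#[C:3]Br>>COC[C@H:9]1[S:6][O:8][C:7](C)=[C:3]1Br`. On the left stands `COC/[CH:9]=[S+:6]/[O-:8]`. Its carbon C9 carries one hydrogen and a methoxymethyl group, whose oxygen sits one carbon away from C9. Beside C9 stands S6, joined to it by a double bond, and S6 in turn carries O8. As drawn, S6 has a formal positive charge and O8 a formal negative charge, and the molecule as a whole is neutral. The partner is `C[C:7]#[C:3]Br`, an alkyne with a different group at each end of its triple bond: C7 carries a methyl group and C3 carries a bromine atom, and neither of these two carbons has a hydrogen on it.

The step drawn here, read from left to right, is a 1,3-dipolar cycloaddition of a sulfine (a thiocarbonyl oxide) to an alkyne.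

Now the bookkeeping, atom by atom. Two bonds form. C9-C3 joins the carbon of the sulfine to the bromine-bearing end of the alkyne, and O8-C7 joins the sulfine oxygen to the methyl-bearing end. Every atom of both partners appears in `COC[C@H:9]1[S:6][O:8][C:7](C)=[C:3]1Br`. C9-S6 drops to a single bond, and C3-C7 drops to a double bond. S6-O8 is drawn as a single bond on both sides of the arrow, so the drawing alone gives no change for it. The formal charges on S6 and O8 are gone in the drawn product. Reading around its ring, the atoms run C9, S6, O8, C7, C3 and back to C9. The methyl group stays on C7 and the bromine stays on C3, so both groups now sit on the two carbons of the double bond C3-C7. The methoxymethyl group stays on C9, which is now a stereocentre with four different neighbours: its hydrogen, the carbon of the methoxymethyl group, S6 and C3. S6 now stands between C9 and O8, with a single bond to each. At the saddle point the reacting atoms C9, S6, O8, C7 and C3 form a ring of five atoms.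

How far a bond has come means the share that it has made of its change in Wiberg bond order between the path's two ends; energies are electronic, at B3LYP-D3(BJ)/def2-SVP, in the gas phase, counted from the complex of the two partners. The barrier comes to 16.1 kcal/mol, the reaction energy to -62.7 kcal/mol. The saddle point in numbers: C9-C3 2.29 Å (bond order 0.30) and O8-C7 2.21 Å (bond order 0.26). There the two forming bonds have come 27% of their way on the mean; in its class, 405 steps computed alike, the median is 30% and eight of ten lie between 28% and 31%: this step lies at the lower edge of that span, within a point of its end. Of these steps the half with a reaction energy of -57.5 kcal/mol or under has its saddle points at a median of 29%, the other half at 30%: within a point of each other: in this class the two halves do not part; this step is of the more downhill half. Three classes, computed alike and ordered by their median reaction energies, each with that median and, behind it, the median of how far the bonds have come at its saddle points: this step's own class, 405 steps: -57.5 kcal/mol, 30%; 53 steps of the kind a [2+2] cycloaddition of a ketene with an alkene to a cyclobutanone: -28.4 kcal/mol, 41%; 71 steps of the kind a 1,3-dipolar cycloaddition of nitrous oxide to an alkene: +0.9 kcal/mol, 42%. On a next step of this step's class allow for 2 points to either side of the class's median: eight of ten or more of its steps lie within that. A basis as small as def2-SVP describes oxidised sulfur poorly. With the geometries unchanged, a better level, ωB97M-V/def2-TZVP, gives this step a barrier of 23.3 kcal/mol and a reaction energy of -54.2 kcal/mol. At ωB97M-V/def2-TZVP the median reaction energy for this step's class would be about -50 kcal/mol in place of -57.5 kcal/mol. At ωB97M-V/def2-TZVP the median reaction energy for the 1,3-dipolar cycloaddition of nitrous oxide to an alkene would be about -5 kcal/mol in place of +0.9 kcal/mol, so over half of the steps counted for it are downhill, not uphill.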